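`[H]/N=[C:4](/C)[C:1](=[O:9])/[CH:7]=[CH:3]/N`

Two bonds carry this step: C4-C3 forms and C1-C4 breaks. In the starting material `[H]/N=[C:4](/C)[C:1](=[O:9])/[CH:7]=[CH:3]/N` the imine carbon C4, which bears a methyl group, is bonded to the carbonyl carbon C1. C1 is joined through C7 to C3, the alkene carbon that holds the amino group. In the product `[H]/N=[C:4](/C)[C@@H:3](N)[CH:7]=[C:1]=[O:9]` the imine carbon stands on C3. So the whole imine unit leaves the carbonyl carbon and lands two atoms along the chain.

The rest of the skeleton is redrawn around that move. C7-C3 drops to a single bond. C1-C7 rises to a double bond. C1 keeps its double bond to O9 in both drawings, so it ends as the middle atom of a ketene, and C3 becomes a stereocentre with four different partners.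

At the saddle point four of the five labelled atoms make up a ring, and one of the changing bonds lies outside that ring. The saddle point and the minima on both sides of it were optimised at B3LYP-D3(BJ)/def2-SVP, and every other level named below is a single point on those geometries.

How high is the climb for a carbon group that has to walk along the chain like this? What number does each of the other levels put on it? What does the dispersion term contribute?

A word on bookkeeping comes before any number: energies are given in electronic energy at B3LYP-D3(BJ)/def2-SVP in the gas phase, unless something else is named, and a barrier is counted from the minimum at the reactant end of the path.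

For the migration of C4, on the geometries optimised at B3LYP-D3(BJ)/def2-SVP, the saddle point's and those of the minima on both sides, the barrier in electronic energy above the minimum at the reactant end of the path in the gas phase comes to 65.5 kcal/mol at B3LYP-D3(BJ)/def2-SVP, 66.7 kcal/mol at B3LYP/def2-SVP, 68.1 kcal/mol at M06-2X/def2-TZVP and 67.7 kcal/mol at ωB97M-V/def2-TZVP.

The energy between the two end minima is a separate matter. With the geometry's own level the ketene comes out with a reaction energy in electronic energy between the minima at the two ends of the path at B3LYP-D3(BJ)/def2-SVP in the gas phase that comes to 18.2 kcal/mol. Leaving out the dispersion term gives a reaction energy in electronic energy between the minima at the two ends of the path at B3LYP/def2-SVP//B3LYP-D3(BJ)/def2-SVP in the gas phase that comes to 19.1 kcal/mol. The third level yields a reaction energy in electronic energy between the minima at the two ends of the path at M06-2X/def2-TZVP//B3LYP-D3(BJ)/def2-SVP in the gas phase that comes to 13.7 kcal/mol. The fourth yields a reaction energy in electronic energy between the minima at the two ends of the path at ωB97M-V/def2-TZVP//B3LYP-D3(BJ)/def2-SVP in the gas phase that comes to 13.5 kcal/mol.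

Now the shifts in the barrier, in the same order of levels. As for dispersion, at B3LYP-D3(BJ)/def2-SVP, in electronic energy, the D3(BJ) dispersion term lowers the barrier, counted from the minimum at the reactant end of the path, by 1.2 kcal/mol. Set against B3LYP-D3(BJ)/def2-SVP, M06-2X/def2-TZVP//B3LYP-D3(BJ)/def2-SVP raises the barrier, counted from the minimum at the reactant end of the path, by 2.6 kcal/mol, both in electronic energy in the gas phase. Set against B3LYP-D3(BJ)/def2-SVP, ωB97M-V/def2-TZVP//B3LYP-D3(BJ)/def2-SVP raises the barrier, counted from the minimum at the reactant end of the path, by 2.2 kcal/mol, both in electronic energy in the gas phase.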